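Read as drawn, `C[C:7]#[N+:3][CH2-:1]` has a methyl group on C7 and two hydrogens on the terminal carbon C1, which bears the formal negative charge, while N3 between them bears the formal positive charge. The alkene `CS(=O)(=O)/[CH:9]=[CH:2]/C` has a methylsulfonyl group on C9 and a methyl group on C2, with one hydrogen on each of these carbons. Both molecules therefore have two distinct ends: C7 and C1 differ by a methyl group, and C9 and C2 differ by their substituents. Each end of the first molecule must bond to one alkene carbon, and the ends can be paired in two ways.

The methylsulfonyl-bearing carbon at unsubstituted carbon path is drawn as `C[C:7]#[N+:3][CH2-:1].CS(=O)(=O)/[CH:9]=[CH:2]/C>>CS(=O)(=O)[C@H:9]1[CH2:1][N:3]=[C:7](C)[C@@H:2]1C`. Here C7-C2 and C1-C9 form, placing the methyl group of C7 next to the methyl-bearing C2 and the sulfonyl-bearing C9 next to the methylene carbon C1. The methylsulfonyl-bearing carbon at substituted carbon path is drawn as `C[C:7]#[N+:3][CH2-:1].CS(=O)(=O)/[CH:9]=[CH:2]/C>>CS(=O)(=O)[C@@H:9]1[C:7](C)=[N:3][CH2:1][C@H:2]1C`. Here C7-C9 and C1-C2 form, placing the sulfonyl-bearing C9 next to the methyl-bearing C7 and the methyl-bearing C2 next to C1. Both products hold a five-membered ring with a carbon-nitrogen double bond. On both paths C2-C9 drops to a single bond.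

The forecaster reasoned that C1 would be the nucleophilic, carbanion-like end and that C7 would be the weaker one. The forecaster thought that the methylsulfonyl group would draw electron density through the double bond and leave C2 as the electrophilic carbon. The forecaster argued that the frontier orbitals would pair C1 with C2. The rival pairing would send C1 to a carbon already enriched by the sulfonyl group. It would also set the methyl on C7 against the methyl on C2. The forecaster expected that the methylsulfonyl-bearing carbon at substituted carbon path would have the lower barrier.

Unless something else is named, barriers are counted from the separated molecules and given in electronic energy, in the gas phase, at ωB97M-V/def2-TZVP//B3LYP-D3(BJ)/def2-SVP. The blind forecast that the methylsulfonyl-bearing carbon at substituted carbon path would have the lower barrier does not hold: the barrier in electronic energy above the separated molecules at ωB97M-V/def2-TZVP//B3LYP-D3(BJ)/def2-SVP in the gas phase on the methylsulfonyl-bearing carbon at substituted carbon path, -2.2 kcal/mol, and that on the methylsulfonyl-bearing carbon at unsubstituted carbon path, -1.9 kcal/mol, are about the same.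

The geometry of the two saddle points is the next question. In the calculation, C1-C9 at the transition state of the methylsulfonyl-bearing carbon at unsubstituted carbon path, 2.77 Å, is longer than C7-C2, 2.35 Å. For the rival pairing of atoms, C1-C2 at the transition state of the methylsulfonyl-bearing carbon at substituted carbon path, 2.48 Å, is shorter than C7-C9, 2.55 Å.

Bond orders come next, and bond orders are Wiberg bond orders in the IAO basis, at B3LYP-D3(BJ)/def2-SVP. The mean share of their change in bond order that the two forming bonds have made at the transition state of the methylsulfonyl-bearing carbon at substituted carbon path, 19%, and that at the transition state of the methylsulfonyl-bearing carbon at unsubstituted carbon path, 19%, are about the same, and the transition state is early in both paths. The two forming bonds of each path can also be set beside each other: the synchronicity at the transition state of the methylsulfonyl-bearing carbon at unsubstituted carbon path, 0.75, is smaller than that at the transition state of the methylsulfonyl-bearing carbon at substituted carbon path, 0.81.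

Now the energies, side by side. The barrier in electronic energy above the separated molecules at ωB97M-V/def2-TZVP//B3LYP-D3(BJ)/def2-SVP in the gas phase of the methylsulfonyl-bearing carbon at unsubstituted carbon path and that of the methylsulfonyl-bearing carbon at substituted carbon path lie 0.3 kcal/mol apart, which counts as about the same. The methylsulfonyl-bearing carbon at substituted carbon path and the methylsulfonyl-bearing carbon at unsubstituted carbon path lie too close to name a winner.

The products can be compared in the same way, from the separated molecules of each side: the reaction energy in electronic energy between the separate, relaxed molecules of the two sides at ωB97M-V/def2-TZVP//B3LYP-D3(BJ)/def2-SVP in the gas phase on the methylsulfonyl-bearing carbon at substituted carbon path, -79.1 kcal/mol, and that on the methylsulfonyl-bearing carbon at unsubstituted carbon path, -80.1 kcal/mol, are about the same.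

One further pair of barriers remains: the barrier in electronic energy above the separated molecules at B3LYP-D3(BJ)/def2-SVP in the gas phase on the methylsulfonyl-bearing carbon at substituted carbon path, -8.2 kcal/mol, is lower than that on the methylsulfonyl-bearing carbon at unsubstituted carbon path, -7.0 kcal/mol.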